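The bromo member: `CC[N-:3]/[N+:9](C)=[N:2]/C.Br[C:4]#[CH:5]>>CC[N:3]1[N:9](C)[N:2](C)[C:4](Br)=[CH:5]1`. The trifluoromethyl member: `CC[N-:3]/[N+:9](C)=[N:2]/C.FC(F)(F)[C:4]#[CH:5]>>CC[N:3]1[N:9](C)[N:2](C)[C:4](C(F)(F)F)=[CH:5]1`. The pair shown is made of two reactions of a single class: from left to right as drawn, a 1,3-dipolar cycloaddition of an azimine to an alkyne each time.

The same azimine stands on the left-hand side of both reactions, a chain of three nitrogen atoms running N3, N9, N2, with a formal negative charge on N3, a formal positive charge on N9 and a double bond between N9 and N2. Beside it stands a terminal alkyne, its triple bond joining C4 and C5, with the hydrogen on C5. The right-hand side of each reaction is one molecule, a ring of five atoms: N3, N9, N2, C4 and C5. It carries no formal charges. Two bonds are new there, N2-C4 and N3-C5. No pair of atoms bonded on the left is unbonded on the right, but N2-N9 is a single bond on the right-hand side and C4-C5 a double bond. The one group that is changed is the substituent on C4: a bromine atom in the bromo member, a trifluoromethyl group, attached through its carbon, in the trifluoromethyl member. On the left-hand side this group sits on the alkyne carbon C4; on the right-hand side it sits on the ring atom C4, between N2 and C5. On both sides it is therefore bonded directly to an atom whose bonds change.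

Lower means more negative or less positive, and a lower member is named only where the two differ by more than 1.0 kcal/mol; the four numbers rest on the structures optimised in the gas phase; the four reaction energies are electronic energies, computed at B3LYP-D3(BJ)/def2-SVP; both reaction energies are defined alike: the difference between the separate, relaxed molecules of the two sides, with the left-hand side subtracted. In the gas phase the reaction energy of the bromo member is -60.1 kcal/mol and that of the trifluoromethyl member -62.0 kcal/mol; the difference comes to 1.9 kcal/mol, and the lower value belongs to the trifluoromethyl member. In a conductor-like polarizable continuum model of toluene, -57.4 kcal/mol is computed as the reaction energy of the bromo member, -59.5 kcal/mol as that of the trifluoromethyl member, so that the trifluoromethyl member lies 2.1 kcal/mol lower. The difference, the trifluoromethyl member's reaction energy less the bromo member's, is itself a reaction energy: that of a formal exchange, the trifluoromethyl member's reaction run forwards and the bromo member's run backwards. The step from the gas phase to the conductor-like model of toluene changes the reaction energy of the bromo member by +2.7 kcal/mol and that of the trifluoromethyl member by +2.5 kcal/mol; the difference between the two changes by 0.2 kcal/mol, from -1.9 kcal/mol to -2.1 kcal/mol. For 570 pairs from 377 reactions of the class, the median shift of a reaction energy is 3.7 kcal/mol in size, the median change of a difference 0.8 kcal/mol; eight in ten differences change by 1.7 kcal/mol or less; for the 447 pairs that can be ranked in the gas phase, the ranking in the conductor-like model of toluene is the same in 423, reversed in none and too close to call in 24; this pair is part of that count. On a further pair from this class, no correction is applied: the difference in the gas phase is taken over in the conductor-like model of toluene, and eight times out of ten that misses by 1.7 kcal/mol or less; in 423 of the 447 ranked pairs the lower member stays the same; single reaction energies are shifted at least twice as much, 3.7 kcal/mol against 0.8 kcal/mol in the median; what is measured is the change of medium, not the error of the continuum model. This pair: a change of 0.2 kcal/mol in the difference, within the 1.7 kcal/mol that covers eight pairs in ten; and the trifluoromethyl member keeps the lower reaction energy from the gas phase to the conductor-like model of toluene.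

How often such an estimate holds was counted on some computed cases of the class; for further cases it may hold less often.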